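Take the structures as drawn: `F[C:3]([CH:7]=[CH2:6])=[CH2:4].c1coc([CH:8]=[S:9])n1>>F[C:3]1=[CH:7][CH2:6][S:9][C@@H:8](c2ncco2)[CH2:4]1`. Fluorine sits on C3, an inner carbon of the diene, bonded to the terminal methylene C4. The other inner carbon, C7, carries one hydrogen and is bonded to the terminal methylene C6. In the thiocarbonyl compound, C8 bears one hydrogen and an oxazole ring, joined through the ring carbon between oxygen and nitrogen, and C8 is double-bonded to S9. As drawn, from left to right, this step is a hetero-Diels-Alder reaction of a diene with a thiocarbonyl compound. Two bonds form, C4-C8 and C6-S9. C8-S9, C4-C3 and C7-C6 each drop to a single bond, and C3-C7 rises to a double bond. The transition state is exo, and its reacting atoms form a ring of six atoms.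

How high is the barrier? And does one saddle point give one number, or several?

A sceptic asks what is being counted: unless something else is named, an energy here is an electronic energy at ωB97M-V/def2-TZVP on geometries from B3LYP-D3(BJ)/def2-SVP in the gas phase and a barrier is counted from the separated molecules. On that count the calculation finds an 8.3 kcal/mol barrier at ωB97M-V/def2-TZVP//B3LYP-D3(BJ)/def2-SVP in the gas phase, in electronic energy, above the separated molecules.

What happens once the bare electronic energy is corrected for vibration? With the zero-point term the saddle point shows a 9.3 kcal/mol barrier at ωB97M-V/def2-TZVP//B3LYP-D3(BJ)/def2-SVP in the gas phase, in electronic energy with zero-point energy, above the separated molecules. Next comes an 8.8 kcal/mol barrier at ωB97M-V/def2-TZVP//B3LYP-D3(BJ)/def2-SVP in the gas phase, in enthalpy, above the separated molecules. The free energy of activation is the free energy of the saddle point counted from that of the starting state, the quantity that rate theory connects with the rate constant. For that quantity the step has a 21.9 kcal/mol barrier at ωB97M-V/def2-TZVP//B3LYP-D3(BJ)/def2-SVP in the gas phase, in free energy (harmonic, 1 atm), above the separated molecules. Does the treatment of the low modes matter? It brings a 22.7 kcal/mol barrier at ωB97M-V/def2-TZVP//B3LYP-D3(BJ)/def2-SVP in the gas phase, in free energy (low modes after Grimme, 1 atm), above the separated molecules. And the standard state? That question brings a 20.0 kcal/mol barrier at ωB97M-V/def2-TZVP//B3LYP-D3(BJ)/def2-SVP in the gas phase, in free energy (harmonic, 1 M), above the separated molecules, and the low-mode treatment on that same state brings a 20.9 kcal/mol barrier at ωB97M-V/def2-TZVP//B3LYP-D3(BJ)/def2-SVP in the gas phase, in free energy (low modes after Grimme, 1 M), above the separated molecules.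

What remains if the method is exchanged? Keeping the structures of the saddle point and of the minima on both sides as B3LYP-D3(BJ)/def2-SVP gave them, the barrier in electronic energy above the separated molecules in the gas phase is 3.3 kcal/mol at B3LYP-D3(BJ)/def2-SVP, 5.9 kcal/mol at M06-2X/6-31G(d), 2.6 kcal/mol at PBE0-D3(BJ)/def2-TZVP, 9.5 kcal/mol at ωB97X-D/def2-TZVP and 8.3 kcal/mol at ωB97M-V/def2-TZVP. How far does each level stand from the one that made the geometries? With B3LYP-D3(BJ)/def2-SVP as the reference, M06-2X/6-31G(d)//B3LYP-D3(BJ)/def2-SVP gives a barrier, counted from the separated molecules, that is 2.6 kcal/mol higher, in electronic energy in the gas phase. Next, with B3LYP-D3(BJ)/def2-SVP as the reference, PBE0-D3(BJ)/def2-TZVP//B3LYP-D3(BJ)/def2-SVP moves the barrier, counted from the separated molecules, by no more than 0.7 kcal/mol, in electronic energy in the gas phase: the two values count as about the same. Also, with B3LYP-D3(BJ)/def2-SVP as the reference, ωB97X-D/def2-TZVP//B3LYP-D3(BJ)/def2-SVP gives a barrier, counted from the separated molecules, that is 6.2 kcal/mol higher, in electronic energy in the gas phase.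

Does a continuum medium move the number? Going from the gas phase to a conductor-like polarizable continuum model of acetonitrile at B3LYP-D3(BJ)/def2-SVP, in electronic energy, moves the barrier, counted from the separated molecules, by 0.5 kcal/mol: the two values count as about the same. Likewise, going from the gas phase to the SMD (solvation model based on density) continuum model of acetonitrile at B3LYP-D3(BJ)/def2-SVP, in electronic energy, moves the barrier, counted from the separated molecules, by 0.2 kcal/mol: the two values count as about the same. Then, going from the gas phase to a conductor-like polarizable continuum model of toluene at B3LYP-D3(BJ)/def2-SVP, in electronic energy, moves the barrier, counted from the separated molecules, by 0.3 kcal/mol: the two values count as about the same. Finally, going from the gas phase to the SMD (solvation model based on density) continuum model of toluene at B3LYP-D3(BJ)/def2-SVP, in electronic energy, moves the barrier, counted from the separated molecules, by 0.4 kcal/mol: the two values count as about the same.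

Where does the step lead? The path shows a -31.2 kcal/mol reaction energy at B3LYP-D3(BJ)/def2-SVP in the gas phase, in electronic energy, between the minima at the two ends of the path. The step ends with a -37.4 kcal/mol reaction energy at ωB97M-V/def2-TZVP//B3LYP-D3(BJ)/def2-SVP in the gas phase, in electronic energy, between the minima at the two ends of the path.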